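`CC(=O)OC[C:6]1([N+:5](=[O:4])[O-:1])CCC[CH2:8]1`

Look at C6 in this reactant, everyone. It is a ring carbon that bears no hydrogen, and it carries two groups: the nitro group, attached through N5, and a methylene arm that ends in an acetate ester. Right next to it stands C8, a ring methylene, and one of its two hydrogens is named H8. The nitro group has two oxygens, O1 and O4, and as drawn N5 has the positive formal charge and O1 the negative one. The ring has five members, all of them carbon.

Here is the whole change as drawn: `CC(=O)OC[C:6]1([N+:5](=[O:4])[O-:1])CCC[CH2:8]1>>CC(=O)OC[C:6]1=[CH:8]CCC1.[N:5](=[O:4])[OH:1]`

As drawn, from left to right, this step is a five-centre loss of nitrous acid from a nitroalkane.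

You can read the bond changes straight off the two sides. H8-C8 breaks, C6-N5 breaks, and H8-O1 forms: two bonds break and one forms. C8-C6 rises to a double bond. The right side therefore holds two molecules: a cyclopentene with the ester arm still on C6, and nitrous acid, with the former H8 now on O1.

Before you follow the path, two conventions. For all that comes, unless the sentence names something else, read every energy as electronic energy at B3LYP-D3(BJ)/def2-SVP in the gas phase and every barrier as measured from the minimum at the reactant end of the path. Also, the bond orders are of Wiberg's kind, in the IAO basis.

Now keep your eye on C6-N5 and on the two bonds to H8. 49% of the way along the stretch of the path in which the bonds change, the electronic energy at B3LYP-D3(BJ)/def2-SVP in the gas phase lies 26.4 kcal/mol above the minimum at the reactant end of the path; H8-O1 measures 1.84 Å (bond order 0.06), H8-C8 measures 1.11 Å (0.85), C6-N5 measures 2.11 Å (0.47).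

Where does the transition state lie? 80% of the stretch of the path in which the bonds change lies before the transition state.

How high is it? The calculation finds a barrier that comes to 41.2 kcal/mol in electronic energy above the minimum at the reactant end of the path at B3LYP-D3(BJ)/def2-SVP in the gas phase. Beside it stands a barrier that comes to 43.9 kcal/mol in electronic energy above the minimum at the reactant end of the path at ωB97M-V/def2-TZVP//B3LYP-D3(BJ)/def2-SVP in the gas phase.

How far have the three forming and breaking bonds come at that saddle point? At the transition state the three forming and breaking bonds stand, on average, at 62% of their change in bond order; under 40% counts as early and over 60% as late, so it is late; the per cent of the stretch measures something else, the place on the way.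

Now compare C6-N5 with H8-O1 at the saddle point: which of the two has come further? At the transition state, H8-O1 is less advanced than C6-N5.

For the step as a whole, along the path the bonds change in one stage.

And the two bonds at H8, do you see them change one after the other or in step? Along the path H8-C8 and H8-O1 change together.

Go on now to H8-O1 and H8-C8 once more, and to C6-N5 beside them. 96% of the way along the stretch of the path in which the bonds change, the electronic energy at B3LYP-D3(BJ)/def2-SVP in the gas phase lies 30.9 kcal/mol above the minimum at the reactant end of the path; H8-O1 measures 1.00 Å (bond order 0.73), H8-C8 measures 1.78 Å (0.09), C6-N5 measures 2.36 Å (0.05).

From the point at 96% of that stretch the energy has 13.3 kcal/mol yet to fall to the minimum at the product end of the path.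

The calculation then gives a 17.6 kcal/mol reaction energy in electronic energy between the minima at the two ends of the path at B3LYP-D3(BJ)/def2-SVP in the gas phase.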